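`CC(=O)/[CH:4]=[N+:9](/C)[O-:8].C[C:6](C)=[CH:1]C(F)(F)F`

Which of the numbers quoted for this step is "the barrier"?

The bonds to be made are C4-C6 and O8-C1, in the step drawn as `CC(=O)/[CH:4]=[N+:9](/C)[O-:8].C[C:6](C)=[CH:1]C(F)(F)F>>CC(=O)[C@@H:4]1[N:9](C)[O:8][C@H:1](C(F)(F)F)[C:6]1(C)C`. Let us read it slowly. On the left, C4 is double-bonded to N9, and it also bears the acetyl group. N9 carries a formal positive charge, a methyl group and O8, and O8 carries the formal negative charge. In the partner, C6 holds two methyl groups and is double-bonded to C1, which bears the trifluoromethyl group and one hydrogen. C4-N9 drops to a single bond. C6-C1 drops to a single bond. C4, N9, O8, C1 and C6 end up in a five-membered ring. The step drawn here, read from left to right, is a 1,3-dipolar cycloaddition of a nitrone to an alkene.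

We take the saddle point that is exo, with the trifluoromethyl group as the reference group, and s-trans at the carbonyl group on C4. Three questions are open. How high is that saddle point? From which starting point is its height counted? And how does the figure move when the energy is recomputed on the same geometries?

Here the level is ωB97M-V/def2-TZVP//B3LYP-D3(BJ)/def2-SVP in the gas phase, energies are told in electronic energy and a barrier is measured from the separated molecules, save where something else is named. On that footing the step has a 17.9 kcal/mol barrier at ωB97M-V/def2-TZVP//B3LYP-D3(BJ)/def2-SVP in the gas phase, in electronic energy, above the separated molecules.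

The separated molecules are one starting point. The two partners also form a complex, and that minimum at the reactant end of the path is a second one. Put the zero there and the same saddle point has a 25.2 kcal/mol barrier at ωB97M-V/def2-TZVP//B3LYP-D3(BJ)/def2-SVP in the gas phase, in electronic energy, above the complex of the two partners. How far apart do the two zeros lie? Counted from the complex of the two partners the barrier in electronic energy at B3LYP-D3(BJ)/def2-SVP in the gas phase is 10.9 kcal/mol higher than counted from the separated molecules. One caution: in a basis of this size each partner borrows the other's basis functions once the two are close, which lowers the complex and the transition state by a few kcal/mol against the separated molecules (basis-set superposition).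

Now leave the structures alone and change only the method behind the energy. With the saddle point and the minima on both sides kept as optimised at B3LYP-D3(BJ)/def2-SVP, the barrier in electronic energy above the separated molecules in the gas phase comes to 11.7 kcal/mol at B3LYP-D3(BJ)/def2-SVP, 12.0 kcal/mol at B3LYP-D3(BJ)/6-31G(d), 19.3 kcal/mol at B3LYP-D3(BJ)/def2-TZVP, 17.6 kcal/mol at PBE0-D3(BJ)/def2-TZVP and 17.9 kcal/mol at ωB97M-V/def2-TZVP. Each of those values can be set beside the value at the level of the geometries. Going from B3LYP-D3(BJ)/def2-SVP to B3LYP-D3(BJ)/6-31G(d)//B3LYP-D3(BJ)/def2-SVP, in electronic energy in the gas phase, moves the barrier, counted from the separated molecules, by 0.3 kcal/mol: the two values count as about the same. Next, going from B3LYP-D3(BJ)/def2-SVP to B3LYP-D3(BJ)/def2-TZVP//B3LYP-D3(BJ)/def2-SVP, in electronic energy in the gas phase, raises the barrier, counted from the separated molecules, by 7.6 kcal/mol. Finally, going from B3LYP-D3(BJ)/def2-SVP to PBE0-D3(BJ)/def2-TZVP//B3LYP-D3(BJ)/def2-SVP, in electronic energy in the gas phase, raises the barrier, counted from the separated molecules, by 5.9 kcal/mol.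

Where does the step lead once the ring stands? The path ends with a reaction energy of -20.4 kcal/mol at ωB97M-V/def2-TZVP//B3LYP-D3(BJ)/def2-SVP in the gas phase, in electronic energy, between the minima at the two ends of the path. It also carries a reaction energy of -11.6 kcal/mol at B3LYP-D3(BJ)/def2-SVP in the gas phase, in electronic energy, between the minima at the two ends of the path.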